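Groups on the reacting atoms, as drawn: `C[N+:9](=[CH2:7])[N-:5]C(=O)C(F)(F)F.CC(=O)O[CH:6]=[CH2:8]>>CC(=O)O[C@@H:6]1[N:5](C(=O)C(F)(F)F)[N:9](C)[CH2:7][CH2:8]1`. C7 is the methylene end on N9, and N9 carries a methyl group and the formal plus charge. N5 carries the formal minus charge and the trifluoroacetyl group. In the alkene, C6 bears the acetoxy group through its oxygen, and C8 is the methylene end.

As drawn, from left to right, this step is a 1,3-dipolar cycloaddition of an azomethine imine to an alkene.

C7-C8 and N5-C6 are the new bonds. C7-N9 drops to a single bond and C8-C6 drops to a single bond. The product is a five-membered ring with its two nitrogens adjacent. The transition state on this path is exo.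

What should the structures alone suggest? From the structures one would expect the trifluoroacetyl group to stabilise the dipole and to make disrupting it costly. The forecaster reasoned that the alkene would be only a mild donor. It concluded that the barrier should be set by these two points. For the energy of the whole step, the forecaster reasoned that two single bonds would replace a pi bond and the delocalisation of the dipole. It also expected the acyl group to stay conjugated with N5 as an amide, so that the loss of stabilisation should be partial. The forecaster concluded that the step should be clearly exothermic and not extreme.

Now the numbers, all for one and the same saddle point. Here the level is ωB97M-V/def2-TZVP//B3LYP-D3(BJ)/def2-SVP in the gas phase, energies are told in electronic energy and a barrier is measured from the separated molecules, save where something else is named. The calculation starts us with a barrier of 9.2 kcal/mol in electronic energy above the separated molecules at ωB97M-V/def2-TZVP//B3LYP-D3(BJ)/def2-SVP in the gas phase. The blind forecast of 17.0 kcal/mol for the barrier in electronic energy above the separated molecules at ωB97M-V/def2-TZVP//B3LYP-D3(BJ)/def2-SVP in the gas phase was 7.8 kcal/mol too high.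

Next, the kinds of energy, one at a time. Zero-point energy gives a barrier of 10.7 kcal/mol in electronic energy with zero-point energy above the separated molecules at ωB97M-V/def2-TZVP//B3LYP-D3(BJ)/def2-SVP in the gas phase. Enthalpy comes in with a barrier of 10.0 kcal/mol in enthalpy above the separated molecules at ωB97M-V/def2-TZVP//B3LYP-D3(BJ)/def2-SVP in the gas phase. Free energy then stands at a barrier of 25.5 kcal/mol in free energy (harmonic, 1 atm) above the separated molecules at ωB97M-V/def2-TZVP//B3LYP-D3(BJ)/def2-SVP in the gas phase.

Note for later: the treatment of low modes after Grimme gives each vibration an entropy between that of a harmonic oscillator and that of a free rotor, closer to the rotor the softer the vibration, and it leaves zero-point energy and enthalpy harmonic.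

That treatment yields a barrier of 25.6 kcal/mol in free energy (low modes after Grimme, 1 atm) above the separated molecules at ωB97M-V/def2-TZVP//B3LYP-D3(BJ)/def2-SVP in the gas phase. Changing the standard state gives a barrier of 23.6 kcal/mol in free energy (harmonic, 1 M) above the separated molecules at ωB97M-V/def2-TZVP//B3LYP-D3(BJ)/def2-SVP in the gas phase. With both changes in place the value is a barrier of 23.7 kcal/mol in free energy (low modes after Grimme, 1 M) above the separated molecules at ωB97M-V/def2-TZVP//B3LYP-D3(BJ)/def2-SVP in the gas phase.

From where do we count? The partners also form a complex, the minimum at the reactant end of the path. That zero gives a barrier of 11.6 kcal/mol in electronic energy above the complex of the two partners at ωB97M-V/def2-TZVP//B3LYP-D3(BJ)/def2-SVP in the gas phase. In free energy the same zero gives a barrier of 15.0 kcal/mol in free energy (harmonic, 1 M) above the complex of the two partners at ωB97M-V/def2-TZVP//B3LYP-D3(BJ)/def2-SVP in the gas phase. Counted from the complex of the two partners the barrier in electronic energy at B3LYP-D3(BJ)/def2-SVP in the gas phase is 6.3 kcal/mol higher than counted from the separated molecules. One caution: in a basis of this size each partner borrows the other's basis functions once the two are close, which lowers the complex and the transition state by a few kcal/mol against the separated molecules (basis-set superposition).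

Last, where the step leads. The path ends with a -39.9 kcal/mol reaction energy in electronic energy between the minima at the two ends of the path at ωB97M-V/def2-TZVP//B3LYP-D3(BJ)/def2-SVP in the gas phase. The geometry method shows a -35.9 kcal/mol reaction energy in electronic energy between the minima at the two ends of the path at B3LYP-D3(BJ)/def2-SVP in the gas phase. The relaxed molecules give a -49.4 kcal/mol reaction energy in electronic energy between the separate, relaxed molecules of the two sides at ωB97M-V/def2-TZVP//B3LYP-D3(BJ)/def2-SVP in the gas phase. The blind forecast of -29.0 kcal/mol for the reaction energy in electronic energy between the separate, relaxed molecules of the two sides at ωB97M-V/def2-TZVP//B3LYP-D3(BJ)/def2-SVP in the gas phase was 20.4 kcal/mol too high.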